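How far does the barrier of the step `C[Si](C)(C)C[C:3]#[N+:1][N-:8]/[CH:7]=[CH:9]/C>>C[Si](C)(C)C[C:3]1=[N:1][N:8]=[CH:7][C@H:9]1C` differ from one level of theory to another?

Begin with the structures as drawn. C3 carries a methylene group, and that methylene group bears the trimethylsilyl group. In the reactant C3 is triply bonded to N1, which holds the formal plus charge, and N1 is joined to N8, which holds the formal minus charge. N8 is attached to C7, a carbon with one hydrogen, and C7 is joined by a double bond to C9, which carries the methyl group and one hydrogen. The drawn product has no formal charges. C3-C9 forms, and this closes a five-membered ring of C3, N1, N8, C7 and C9. C7-C9 drops to a single bond, N8-C7 rises to a double bond, and C3-N1 is drawn double in the product.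

As drawn, from left to right, this step is a 1,5-electrocyclisation of an N-vinyl nitrile imine.

The saddle point of this step and the minima on both sides were optimised at B3LYP-D3(BJ)/def2-SVP, and each other level here is a single point on those geometries. How high is the barrier at each level, what does each move away from the geometry's own level do to it, and what becomes of the reaction energy? Energies are given in electronic energy at B3LYP-D3(BJ)/def2-SVP in the gas phase and a barrier is counted from the reactant at its lowest located minimum, unless something else is named.

Take the shifts one functional after another. The first single point has the functional of the geometry's own level with another basis set: set against B3LYP-D3(BJ)/def2-SVP, B3LYP-D3(BJ)/6-31G(d)//B3LYP-D3(BJ)/def2-SVP lowers the barrier, counted from the reactant at its lowest located minimum, by 2.5 kcal/mol; both barriers are in electronic energy in the gas phase. The next two levels share one functional and differ in basis set. For the first of this pair, set against B3LYP-D3(BJ)/def2-SVP, M06-2X/6-311+G(d,p)//B3LYP-D3(BJ)/def2-SVP moves the barrier, counted from the reactant at its lowest located minimum, by 0.9 kcal/mol: the two values count as about the same; both barriers are in electronic energy in the gas phase. For the second, set against B3LYP-D3(BJ)/def2-SVP, M06-2X/def2-TZVP//B3LYP-D3(BJ)/def2-SVP moves the barrier, counted from the reactant at its lowest located minimum, by 0.4 kcal/mol: the two values count as about the same; both barriers are in electronic energy in the gas phase. The remaining level brings in a third functional on the basis set of the geometry's own level. Set against B3LYP-D3(BJ)/def2-SVP, PBE0-D3(BJ)/def2-SVP//B3LYP-D3(BJ)/def2-SVP moves the barrier, counted from the reactant at its lowest located minimum, by 0.3 kcal/mol: the two values count as about the same; both barriers are in electronic energy in the gas phase.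

What are the barriers themselves, with the geometry's own level at the head and the others in the same order? In the calculation, the barrier in electronic energy above the reactant at its lowest located minimum in the gas phase, always with the saddle point and the minima on both sides as optimised at B3LYP-D3(BJ)/def2-SVP, comes to 17.1 kcal/mol at B3LYP-D3(BJ)/def2-SVP, 14.6 kcal/mol at B3LYP-D3(BJ)/6-31G(d), 16.2 kcal/mol at M06-2X/6-311+G(d,p), 17.5 kcal/mol at M06-2X/def2-TZVP and 16.8 kcal/mol at PBE0-D3(BJ)/def2-SVP.

The remaining question concerns the two ends of the step, in the same order of levels. The computed starting value is a reaction energy of -35.1 kcal/mol in electronic energy between the reactant and the product, each at its lowest located minimum at B3LYP-D3(BJ)/def2-SVP in the gas phase. Among the single points stand a reaction energy of -39.4 kcal/mol in electronic energy between the reactant and the product, each at its lowest located minimum at B3LYP-D3(BJ)/6-31G(d)//B3LYP-D3(BJ)/def2-SVP in the gas phase and a reaction energy of -43.4 kcal/mol in electronic energy between the reactant and the product, each at its lowest located minimum at M06-2X/6-311+G(d,p)//B3LYP-D3(BJ)/def2-SVP in the gas phase. Beside them stand a reaction energy of -41.0 kcal/mol in electronic energy between the reactant and the product, each at its lowest located minimum at M06-2X/def2-TZVP//B3LYP-D3(BJ)/def2-SVP in the gas phase and a reaction energy of -39.6 kcal/mol in electronic energy between the reactant and the product, each at its lowest located minimum at PBE0-D3(BJ)/def2-SVP//B3LYP-D3(BJ)/def2-SVP in the gas phase.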